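`F[C:10]([CH:2]=[C:1]=[O:4])=[O:6].[CH2:8]=[O:3]`

How does exchanging the fluoro group on C10 for a 4-bromophenyl group alter the barrier and the transition state of the addition of formaldehyde to this ketene?

As drawn, the fluoro member runs `F[C:10]([CH:2]=[C:1]=[O:4])=[O:6].[CH2:8]=[O:3]>>F[C:10]1=[CH:2][C:1](=[O:4])[O:3][CH2:8][O:6]1`, and the 4-bromophenyl member starts from `[O:4]=[C:1]=[CH:2][C:10](=[O:6])c1ccc(Br)cc1` and the same `[CH2:8]=[O:3]`. The group on C10 is the only difference between them. C10 gains no new bond of its own, but it sits next to the reacting atoms: it is bonded to O6, which forms a new bond to C8, and to C2, which is bonded to C1, the atom that forms a new bond to O3. In the drawn product, C10-C2 rises to a double bond and O6-C10 drops to a single bond, as do C1-C2 and O3-C8.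

The forecaster reasoned that the fluoro group would pull electron density from C1 through the short chain and ease the attack of O3 on C1. It judged that the electron density lost at O6 would matter less. The forecaster expected the 4-bromophenyl group to conjugate with the carbonyl and stabilise the starting molecule. The forecaster concluded that the fluoro member would have the lower barrier, and it guessed a value for the gap.

Barriers are counted from the separated molecules; unless something else is named they are given in electronic energy, in the gas phase, at ωB97M-V/def2-TZVP//B3LYP-D3(BJ)/def2-SVP. The blind forecast that the fluoro member would have the lower barrier does not hold: the barrier in electronic energy above the separated molecules at ωB97M-V/def2-TZVP//B3LYP-D3(BJ)/def2-SVP in the gas phase for the 4-bromophenyl member, 3.0 kcal/mol, is lower than that for the fluoro member, 4.6 kcal/mol. In the calculation, the barrier in electronic energy above the separated molecules at ωB97M-V/def2-TZVP//B3LYP-D3(BJ)/def2-SVP in the gas phase of the fluoro member lies 1.6 kcal/mol above that of the 4-bromophenyl member. As for the size of that gap, the blind forecast of 2.0 kcal/mol for the gap by which the fluoro member would lie below the other, both barriers taken in electronic energy above the separated molecules at ωB97M-V/def2-TZVP//B3LYP-D3(BJ)/def2-SVP in the gas phase, came out 3.6 kcal/mol too large.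

Now the two transition states. The bond orders are of Wiberg's kind, in the IAO basis, at B3LYP-D3(BJ)/def2-SVP. The transition state is early in both members. The group stands on C10, and O6 is bonded to C10. The bond to look at now is O6-C8. The share of its change in bond order that O6-C8 has made at the transition state of the fluoro member, 21%, is larger than that at the transition state of the 4-bromophenyl member, 15%. Then comes the other new bond, C1-O3, at the end of the chain through C2. The share of its change in bond order that C1-O3 has made at the transition state of the 4-bromophenyl member, 16%, is smaller than that at the transition state of the fluoro member, 31%. The two shares can also be read as one figure: the mean share of their change in bond order that the two forming bonds have made at the transition state of the 4-bromophenyl member, 15%, is smaller than that at the transition state of the fluoro member, 26%. How evenly the two bonds change is a separate question, and here the synchronicity at the transition state of the 4-bromophenyl member, 0.96, is larger than that at the transition state of the fluoro member, 0.81.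

The step ends in the ring of `O=C1C=C(F)OCO1` or of `O=C1C=C(c2ccc(Br)cc2)OCO1`. For this end point, the reaction energy in electronic energy between the separate, relaxed molecules of the two sides at ωB97M-V/def2-TZVP//B3LYP-D3(BJ)/def2-SVP in the gas phase for the 4-bromophenyl member, -34.9 kcal/mol, is lower than that for the fluoro member, -22.0 kcal/mol. The barriers also have a second reading: the barrier in electronic energy above the separated molecules at B3LYP-D3(BJ)/def2-SVP in the gas phase for the fluoro member, -0.2 kcal/mol, is higher than that for the 4-bromophenyl member, -2.1 kcal/mol.

Does the barrier go along with the share of change that C1-O3 has made at the transition state?

In this pair the lower barrier in electronic energy above the separated molecules at ωB97M-V/def2-TZVP//B3LYP-D3(BJ)/def2-SVP in the gas phase goes with the smaller share of its change in bond order that C1-O3 has made at the transition state.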